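Start from the drawing: `C/[CH:5]=[CH:1]/[CH:4]=[CH:2]/Cl.CC(=O)OC[CH:6]=[O:8]>>CC(=O)OC[C@H:6]1[C@H:2](Cl)[CH:4]=[CH:1][C@H:5](C)[O:8]1`. The diene `C/[CH:5]=[CH:1]/[CH:4]=[CH:2]/Cl` has chlorine on C2 and a methyl group on C5, its two termini. The aldehyde `CC(=O)OC[CH:6]=[O:8]` has the acetoxymethyl group on C6, the carbonyl carbon, with O8 as the carbonyl oxygen. C2-C6 forms and C5-O8 forms. C4-C1 rises to a double bond, while C2-C4, C1-C5 and C6-O8 drop to single bonds. The product `CC(=O)OC[C@@H]1O[C@@H](C)C=C[C@H]1Cl` is a six-membered ring with one oxygen in it.

The other member keeps the same diene and puts a difluoromethyl group on C6 instead: `FC(F)[CH:6]=[O:8]`. That is the one change, and it sits on an atom where a new bond forms. Both groups attach to C6 through one carbon. On that carbon the acetoxymethyl group has an ester oxygen, and the difluoromethyl group has two fluorines.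

The forecaster reasoned that a carbonyl reacts poorly here unless its empty orbital sits low. It expected the ester oxygen to pull on that orbital only weakly through the intervening methylene. Two fluorines should pull harder and should make C6 more electrophilic toward C2. The forecaster concluded that the difluoromethyl member would have the lower barrier. The forecaster guessed a definite size for the gap between the two barriers as well.

Unless the sentence names something else, read every energy as electronic energy at ωB97M-V/def2-TZVP on geometries from B3LYP-D3(BJ)/def2-SVP in the gas phase and every barrier as measured from the separated molecules. The blind forecast that the difluoromethyl member would have the lower barrier holds: the barrier in electronic energy above the separated molecules at ωB97M-V/def2-TZVP//B3LYP-D3(BJ)/def2-SVP in the gas phase for the difluoromethyl member, 19.4 kcal/mol, is lower than that for the acetoxymethyl member, 21.0 kcal/mol. On the size of the gap, the blind forecast of 2.0 kcal/mol for the gap by which the difluoromethyl member would lie below the other, both barriers taken in electronic energy above the separated molecules at ωB97M-V/def2-TZVP//B3LYP-D3(BJ)/def2-SVP in the gas phase, came out 0.4 kcal/mol too large, which counts as a hit. Read from the acetoxymethyl side, the barrier in electronic energy above the separated molecules at ωB97M-V/def2-TZVP//B3LYP-D3(BJ)/def2-SVP in the gas phase of the acetoxymethyl member lies 1.6 kcal/mol above that of the difluoromethyl member.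

Now the transition states. The group stands on C6. The bond to ask about next is C2-C6. Side by side in the optimised structures, C2-C6 at the transition state of the difluoromethyl member, 2.09 Å, is longer than that bond at the transition state of the acetoxymethyl member, 2.03 Å. By bond order is meant the Wiberg bond order in the IAO basis, by charge the IAO charge, at B3LYP-D3(BJ)/def2-SVP. At C6 itself, the charge on C6 at the transition state of the acetoxymethyl member, 0.14 e, is more positive than that at the transition state of the difluoromethyl member, 0.11 e. Turning to the other reacting atoms, the two members are about the same in the C5-O8 distance, the charge on C2, the charge on C5 and the charge on O8, all at the transition state. On position along the path, the transition state of the difluoromethyl member is early, while the transition state of the acetoxymethyl member is central.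

At the product end, the reaction energy in electronic energy between the separate, relaxed molecules of the two sides at ωB97M-V/def2-TZVP//B3LYP-D3(BJ)/def2-SVP in the gas phase for the difluoromethyl member, -32.3 kcal/mol, is lower than that for the acetoxymethyl member, -28.6 kcal/mol. For comparison, the barrier in electronic energy above the separated molecules at B3LYP-D3(BJ)/def2-SVP in the gas phase for the difluoromethyl member, 12.2 kcal/mol, is lower than that for the acetoxymethyl member, 13.9 kcal/mol.

Does the C2-C6 distance at the transition state go along with the barrier here?

In this pair the lower barrier in electronic energy above the separated molecules at ωB97M-V/def2-TZVP//B3LYP-D3(BJ)/def2-SVP in the gas phase goes with the longer C2-C6 distance at the transition state.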